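How high is the barrier of the step drawn below, and how long are two of its changing bonds at the saddle point? The forecaster could see the structures, the bonds that change, the level and the medium; it could see no number of the calculation.

The step as drawn is `C[C@@H](O)[C@H]1C(=O)N2C(C(=O)O)=C(S[C@@H]3CC[N@@H+:7]([C@@:3](Oc4ccccc4)(OC(C)(C)C)[O-:1])C3)S[C@H]12.c1cc[nH:5][c:11](=[O:8])c1>>C[C@@H](O)[C@H]1C(=O)N2C(C(=O)O)=C(S[C@@H]3CC[N:7]([C@@:3](Oc4ccccc4)(OC(C)(C)C)[OH:1])C3)S[C@H]12.c1cc[n:5][c:11]([OH:8])c1`. The change drawn is a proton relay by way of 2-pyridone which converts a zwitterionic tetrahedral adduct into the neutral form.

In the substrate, C3 bears O1 with a formal negative charge, N7 with its H7 and a formal positive charge, a phenoxy group and a tert-butoxy group. In the pyridone, N5 carries H5 and sits next to C11, which bears O8. Two bonds form, O1-H5 and H7-O8, and two break, N7-H7 and N5-H5. On the right-hand side the substrate has lost both formal charges, O8 carries the former H7, and N5 has lost its hydrogen.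

The forecaster reasoned that the charge-separated substrate would be poorly stabilised in the gas phase. It reasoned that neutralising the charges should bring a strong gain. It judged that the cost of tautomerising the pyridone would be small against that gain. It expected the barrier to come mainly from the cost of organising the two transfers. For the transition state, the forecaster pictured the negative O1 pulling H5 first. N5-H5 should be considerably stretched, with H5 moved towards O1. It reasoned that negative charge developing on O8 would then drive the removal of H7 from N7. H7-O8 should therefore be short, near the centre of a strong transfer.

The neural network potential OrbMol v2 provided the geometries and energies. The measure is gas-phase electronic energy, from the path's first minimum; at the start of the path the molecules lie together as one complex.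

The height of the step comes out as a barrier of 6.3 kcal/mol. The blind guess of 3.0 kcal/mol for the barrier lay 3.3 kcal/mol too low. The energy balance of the step is a reaction energy that comes to -1.1 kcal/mol from start to end of the path, with the products still together as one complex. At this level and from this starting complex, the net gain is smaller than the forecaster expected. The start is one located arrangement of the partners, in one conformer, which need not be the lowest.

Now the structures behind these energies. The two bonds that break appear with N7-H7 of length 1.04 Å at the reactant end of the path and an N5-H5 distance of 1.04 Å at the path's reactant end. The two bonds that form appear with O1-H5 measuring 0.99 Å at the path's end and an H7-O8 distance of 0.99 Å in the path's last minimum.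

For the saddle point itself, the bond orders come next. GFN2-xTB supplied the Wiberg bond orders. The bonds that form carry an O1-H5 bond order of 0.51 at the transition state and an H7-O8 bond order of 0.22. The bonds that break carry an N7-H7 bond order of 0.66 and an N5-H5 bond order of 0.35. Beside the two oxygens, the bonds to carbon show a C3-O1 bond order of 1.13 and an O8-C11 bond order of 1.36.

The same picture in lengths has O1-H5 at 1.14 Å at the saddle point and an N7-H7 distance of 1.12 Å at the transition state. At the oxygen of the pyridone, the optimised structure shows H7-O8 measuring 1.45 Å at the saddle point. The forecast of 1.30 Å for H7-O8 ended up 0.15 Å too short. At the nitrogen of the pyridone, the saddle point has N5-H5 at 1.37 Å in the transition structure. The guess of 1.38 Å for N5-H5 was 0.01 Å too long. The potential was trained to match ωB97M-V with def2-TZVPD. To agree with DFT on like steps, the energy of the saddle point was lowered by three tenths of a kcal/mol. Zero-point energy is not part of the electronic energies, while a hydrogen moves in this step.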